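On the left of `FC(F)(F)[C:1]#[N+:2][S-:5].C[CH:7]=[O:4]>>C[C@@H:7]1[S:5][N:2]=[C:1](C(F)(F)F)[O:4]1` a trifluoromethyl group sits on C1 of the first molecule, and a methyl group and a hydrogen sit on C7 of the second. The step drawn here, read from left to right, is a 1,3-dipolar cycloaddition of a nitrile sulfide to a carbonyl group.

Take the nitrile sulfide, `FC(F)(F)[C:1]#[N+:2][S-:5]`, along its chain: the trifluoromethyl carbon, then C1, then N2, then S5 at the end. C1 is triple-bonded to N2. N2 is drawn with a formal positive charge and the terminal S5 with a formal negative charge. C1 has the trifluoromethyl group as its one substituent, with three fluorines on that carbon. N2 has nothing beyond its two chain neighbours, and S5 carries no other atom.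

The partner is acetaldehyde, `C[CH:7]=[O:4]`, uncharged as drawn. Its C7 carries the methyl group and one hydrogen and is double-bonded to O4, which has no other neighbour.

The two ends of the chain meet the two ends of the carbonyl group: C1 pairs with O4, and S5 pairs with C7. Two bonds form, C1-O4 and S5-C7. No bond breaks, and no atom leaves. O4-C7 drops to a single bond. C1-N2, drawn triple in the nitrile sulfide, is drawn double in the product.

The product, `C[C@H:7]1[O:4][C:1](C(F)(F)F)=[N:2][S:5]1`, is a neutral five-membered ring of C1, O4, C7, S5 and N2. C7 is now a stereocentre, drawn with one defined configuration, and bears the methyl group, a hydrogen, O4 and S5. C1 bears the trifluoromethyl group and O4 beside N2, and the formal charges on N2 and S5 are gone.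

Both barriers are electronic energies in the gas phase, counted from the separated molecules, on geometries from B3LYP-D3(BJ)/def2-SVP. At B3LYP-D3(BJ)/def2-SVP this step's barrier is 2.0 kcal/mol, at ωB97M-V/def2-TZVP 4.0 kcal/mol: a move by +2.0 kcal/mol. The 35 steps of its class computed alike show +2.9 kcal/mol in the median for that change, eight of ten between +2.0 kcal/mol and +3.9 kcal/mol: this step lies at the lower edge of that span. For a next step of this class computed alike: add the class's median to the barrier at B3LYP-D3(BJ)/def2-SVP and allow for 1.0 kcal/mol: in eight of ten or more of these steps the sum lay that near the barrier at ωB97M-V/def2-TZVP. This step's own sum, 4.9 kcal/mol, misses its barrier at ωB97M-V/def2-TZVP by 0.9 kcal/mol: within the allowance; taken as it is, the barrier at B3LYP-D3(BJ)/def2-SVP misses that at ωB97M-V/def2-TZVP by 2.0 kcal/mol; this step is itself among the 35 steps counted.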